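Step to study, as drawn: `C(=O)(c1[c:7]c(n(-c2ccccc2)n1)N(C[CH:3]=[CH2:2])C(c1cc(c(Cl)cc1Cl)-c1c(cccn1)F)=O)NCC(C)(C)O>>C(C)(C)(O)CNC(c1[c:7]2[C@H:3]([CH2:2])CN(C(c3cc(-c4ncccc4F)c(cc3Cl)Cl)=O)c2n(-c2ccccc2)n1)=O`

Groups around the reacting atoms come next. C7 is the radical carbon of the pyrazole ring. One ring neighbour of C7 bears the amide carbonyl with the hydroxy-bearing side chain, and the other bears the tertiary amide nitrogen. That nitrogen also carries a benzoyl group with two chlorines and a fluoropyridyl ring, plus the allyl group. In the allyl group, C3 is the inner alkene carbon, attached to the methylene on nitrogen, and C2 is the terminal alkene carbon.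

Bond changes: C3-C7 forms, and C2-C3 turns into a single bond. In the product, the radical carbon is C2, a methylene hanging off the new ring.

In kind, the step is an attack of an aryl radical on an allyl group that closes a five-membered ring.

Open questions: how close are C3 and C7 at the saddle, and how much has the alkene bond stretched there? The calculation shows a C2-C3 distance of 1.32 Å at the path's reactant end, C2-C3 at 1.35 Å in the transition structure and C2-C3 at 1.48 Å at the path's product end. The new bond shows C3-C7 measuring 2.29 Å in the transition structure, against C3-C7 at 1.51 Å at the end of the path.

Now the energy questions: what is the barrier, and where does the product sit? For these, barriers count from the path's first minimum, in gas-phase free energy (low modes after Grimme, at 298 K and 1 atm). The source of the energies and structures is OrbMol v2, which is a neural network potential.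

The ring closure comes with a barrier of 5.1 kcal/mol. For the step as a whole, the calculation gives a -30.3 kcal/mol reaction energy, from the first minimum to the last. One initial conformer stands behind the barrier. The potential was fitted to ωB97M-V/def2-TZVPD.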